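`[H]/N=[CH:8]/[C:2](O)=[C:3](\C)N`

Two bonds have to be dealt with: C8-H8 breaks and C3-H8 forms. Everything else is bookkeeping around that one hydrogen. The starting structure is `[H]/N=[CH:8]/[C:2](O)=[C:3](\C)N`, the end structure `C[CH:3](N)[C:2](O)=[C:8]=N`. H8 sits on the imine carbon C8. C8 is joined to C2, which carries the hydroxyl group, and C2 is joined by a double bond to C3, which carries a methyl and an amino group. As H8 leaves C8 and arrives at C3, C2-C3 drops to a single bond and C2-C8 rises to a double bond, so that C8 ends with a double bond on either side.

What shape must the saddle point take? H8 passes from C8 to C3 across C2, and at the saddle point the reacting atoms H8, C8, C2 and C3 form a ring of four atoms. The geometries of that saddle point and of the minima on both sides come from B3LYP-D3(BJ)/def2-SVP.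

What has to be known next? How high is the barrier at the level of the geometries? What do the other levels give for the same step? What does the step cost between its two end points? A convention comes ahead of any energy: barriers are counted from the minimum at the reactant end of the path; unless something else is named they are given in electronic energy, in the gas phase, at B3LYP-D3(BJ)/def2-SVP.

For the hydrogen shift, the geometry's own level yields a barrier of 77.9 kcal/mol in electronic energy above the minimum at the reactant end of the path at B3LYP-D3(BJ)/def2-SVP in the gas phase. A single point gives a barrier of 81.4 kcal/mol in electronic energy above the minimum at the reactant end of the path at M06-2X/def2-TZVP//B3LYP-D3(BJ)/def2-SVP in the gas phase. The remaining level returns a barrier of 80.2 kcal/mol in electronic energy above the minimum at the reactant end of the path at ωB97M-V/def2-TZVP//B3LYP-D3(BJ)/def2-SVP in the gas phase.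

Now the two ends of the path, in the same order of levels. The optimised minima are separated by a 28.6 kcal/mol reaction energy in electronic energy between the minima at the two ends of the path at B3LYP-D3(BJ)/def2-SVP in the gas phase. Next comes a 26.4 kcal/mol reaction energy in electronic energy between the minima at the two ends of the path at M06-2X/def2-TZVP//B3LYP-D3(BJ)/def2-SVP in the gas phase. The last of the three is a 25.9 kcal/mol reaction energy in electronic energy between the minima at the two ends of the path at ωB97M-V/def2-TZVP//B3LYP-D3(BJ)/def2-SVP in the gas phase.

How far does each barrier stand from that of the geometry's own level, and in which direction? In electronic energy in the gas phase, the change from B3LYP-D3(BJ)/def2-SVP to M06-2X/def2-TZVP//B3LYP-D3(BJ)/def2-SVP raises the barrier, counted from the minimum at the reactant end of the path, by 3.6 kcal/mol. In electronic energy in the gas phase, the change from B3LYP-D3(BJ)/def2-SVP to ωB97M-V/def2-TZVP//B3LYP-D3(BJ)/def2-SVP raises the barrier, counted from the minimum at the reactant end of the path, by 2.4 kcal/mol.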